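A: Read the reactant `CC(C)/[CH:6]=[CH:5]/[O:4][CH2:2]/[CH:1]=[CH:7]\C` along its chain. C6 carries an isopropyl group and is doubly bonded to C5, in the trans geometry. C5 is bonded to O4, O4 to the methylene carbon C2, and C2 to C1. C1 is doubly bonded to C7, in the cis geometry, and C7 carries a methyl group.

B: So the two substituted ends are C6 and C7. Which bonds change?

A: C6-C7 forms and O4-C2 breaks. C5-O4 rises to a double bond and C2-C1 rises to a double bond, while C6-C5 drops to a single bond and C1-C7 drops to a single bond. The reacting atoms form a ring of six atoms at the transition state.

B: Then where is the fork, if both ways change those same bonds?

A: In the shape of that ring. One path goes through a boat and gives `[CH2:2]=[CH:1][C@@H:7](C)[C@@H:6]([CH:5]=[O:4])C(C)C`, the other goes through a chair and gives `[CH2:2]=[CH:1][C@@H:7](C)[C@H:6]([CH:5]=[O:4])C(C)C`. The two products differ only at C6.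

B: What did the forecaster make of that fork, from the structures alone?

A: The forecaster reasoned that a chair would keep the two partial sigma bonds staggered. It reasoned that a boat would eclipse the two partial double bonds. The forecaster pictured the methyl group on C7 in the flagpole region of a boat near the vinyl hydrogen and the oxygen lone pairs. It thought that the branched isopropyl group on C6 would amplify the penalty of the boat. The forecaster expected that the chair path would have the lower barrier. It judged that the cis methyl group would reduce the gap somewhat from the size usual in open-chain cases. The level is ωB97M-V/def2-TZVP//B3LYP-D3(BJ)/def2-SVP in the gas phase and the energies are given in electronic energy, unless something else is named; a barrier is counted from the reactant at its lowest located minimum. The blind forecast that the chair path would have the lower barrier holds: the barrier in electronic energy above the reactant at its lowest located minimum at ωB97M-V/def2-TZVP//B3LYP-D3(BJ)/def2-SVP in the gas phase on the boat path, 38.5 kcal/mol, is higher than that on the chair path, 32.7 kcal/mol. The blind forecast of 3.0 kcal/mol for the gap by which the chair path would lie below the other, both barriers taken in electronic energy above the reactant at its lowest located minimum at ωB97M-V/def2-TZVP//B3LYP-D3(BJ)/def2-SVP in the gas phase, came out 2.8 kcal/mol too small.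

B: Where does that leave the two paths?

A: In the calculation, the chair path is favoured over the boat path, of the paths computed. The barrier in electronic energy above the reactant at its lowest located minimum at ωB97M-V/def2-TZVP//B3LYP-D3(BJ)/def2-SVP in the gas phase of the boat path lies 5.8 kcal/mol above that of the chair path.

B: And the two products?

A: On the product side, the reaction energy in electronic energy between the separate, relaxed molecules of the two sides at ωB97M-V/def2-TZVP//B3LYP-D3(BJ)/def2-SVP in the gas phase on the boat path, -14.4 kcal/mol, is higher than that on the chair path, -15.9 kcal/mol.

B: Now the saddle points. What do the forming and breaking bonds measure there?

A: The computed saddle point of one path has 2.41 Å for C6-C7 and 1.97 Å for O4-C2 at the chair transition state, and that of the other has 2.48 Å for C6-C7 and 2.02 Å for O4-C2 at the boat transition state. By bond order is meant the Wiberg bond order in the IAO basis, at B3LYP-D3(BJ)/def2-SVP.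

B: How far have those two bonds come on each path?

A: The mean share of their change in bond order that the two forming and breaking bonds have made at the chair transition state, 44%, and that at the boat transition state, 44%, are about the same. The transition state is central in both paths.

B: And within each saddle point, which of the two bonds is further along?

A: At the chair transition state, O4-C2 is further along than C6-C7, and at the boat transition state, O4-C2 is further along than C6-C7. As one number for the balance between the two bonds, the synchronicity at the boat transition state, 0.59, is smaller than that at the chair transition state, 0.68.

B: Does the C6-C7 distance go along with the barrier in this pair?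

A: In this pair the lower barrier in electronic energy above the reactant at its lowest located minimum at ωB97M-V/def2-TZVP//B3LYP-D3(BJ)/def2-SVP in the gas phase goes with the shorter C6-C7 distance at the transition state.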